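`C[Si](C)(C)[C:5]([CH2:9][SiH:2](C)C)=[O:3]`

Student: What changes in this step, and how far does its barrier depend on the kind of calculation?

Tutor: Start with what is drawn on the reacting atoms. The carbon C5 carries three partners: the oxygen O3 through a double bond, a trimethylsilyl group, and the methylene carbon C9. C9 carries two hydrogens and the silicon Si2. Si2 bears one hydrogen and two methyl groups. The reaction as drawn is `C[Si](C)(C)[C:5]([CH2:9][SiH:2](C)C)=[O:3]>>C[Si](C)(C)[C:5](=[CH2:9])[O:3][SiH:2](C)C`. As drawn, from left to right, this step is a 1,3-shift of a silyl group from carbon to oxygen.

The reactant holds two silicon atoms, and it pays to keep them apart. The one that changes its partner is Si2. The path from Si2 to O3 in the reactant runs through C9 and C5, and O3 has a bond to C5 alone. The silicon of the trimethylsilyl group stays bonded to C5 on both sides of the arrow, and its three methyl groups stay on it. The hydrogen and the two methyl groups on Si2 also stay where they are.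

Now the bonds, one at a time. The Si2-C9 bond breaks. A new bond, Si2-O3, forms. The C9-C5 bond rises to a double bond. The C5-O3 bond drops to a single bond. Reactant and product are isomers, with the same atoms on each side of the arrow.

What is new in the product is the silicon-oxygen link and the carbon-carbon double bond. C9 now bears its two hydrogens and the double bond, and O3 now bridges C5 and Si2.

Barriers from the reactant at its lowest located minimum, in electronic energy, in the gas phase, on geometries optimised at B3LYP-D3(BJ)/def2-SVP. 33.0 kcal/mol at B3LYP-D3(BJ)/def2-SVP, 29.1 kcal/mol at ωB97M-V/def2-TZVP: this step's barrier moves by -3.9 kcal/mol between the two. Its class, 118 steps computed alike, has a median of -3.5 kcal/mol for that change, with eight of ten from -4.1 kcal/mol to -2.7 kcal/mol: this step lies inside that span. In eight of ten or more of these steps the class's median, added to the barrier at B3LYP-D3(BJ)/def2-SVP, gave the barrier at ωB97M-V/def2-TZVP to within 0.8 kcal/mol: on a next step of the class computed alike allow for that much. For this step the sum is 29.5 kcal/mol and the barrier at ωB97M-V/def2-TZVP 29.1 kcal/mol: 0.4 kcal/mol apart, within the allowance; without the median added the miss is 3.9 kcal/mol; this step is one of the 118 steps counted.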